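Bonds to make and break in `Brc1ccc([C@@H:5]([CH3:6])[O:3][CH:9]=[O:7])cc1>>Brc1ccc([CH:5]=[CH2:6])cc1.[O:3]=[CH:9][OH:7]`: H6-O7 forms, H6-C6 breaks, C5-O3 breaks. As drawn, from left to right, this step is an ester pyrolysis (syn elimination of an acid from a carboxylic or carbonic ester).

Start with the reactant, `[CH3:6][C@@H:5]([O:3][CH:9]=[O:7])c1ccc(Br)cc1`, the formate ester of a secondary benzylic alcohol. C5 carries four different things: a hydrogen, the methyl carbon C6, the ester oxygen O3, and a benzene ring with a bromine at its para position. As drawn, C5 is a stereocentre with a defined configuration. C6 bears nothing but hydrogens beyond its link to C5, and H6 is one of its three. O3 joins C5 to the formyl carbon C9, which bears its own hydrogen and the carbonyl oxygen O7. The acyl part has no carbon beyond C9.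

Note for later: H6 leaves C6 and ends up on O7, the carbonyl oxygen of the same molecule. At the saddle point the reacting atoms H6, C6, C5, O3, C9 and O7 form a ring of six atoms.

C6-C5 rises to a double bond, and that is the new vinyl group of para-bromostyrene, `[CH2:6]=[CH:5]c1ccc(Br)cc1`: C5 keeps its hydrogen and the aryl ring and is no longer a stereocentre, and C6 now bears two hydrogens. O3-C9 rises to a double bond and C9-O7 drops to a single bond. The two oxygens trade roles in formic acid, `[O:3]=[CH:9][OH:7]`: O3 is now the carbonyl oxygen, and O7 is the hydroxyl oxygen bearing the former H6.

Barriers from the reactant at its lowest located minimum, in electronic energy, in the gas phase, on geometries optimised at B3LYP-D3(BJ)/def2-SVP. This step's barrier reads 42.9 kcal/mol at B3LYP-D3(BJ)/def2-SVP and 49.5 kcal/mol at ωB97M-V/def2-TZVP, a move by +6.6 kcal/mol. The 151 steps of its class computed alike show +4.6 kcal/mol in the median for that change, eight of ten between +3.5 kcal/mol and +6.4 kcal/mol: this step lies over the upper end of that span. What to allow for on a next step of this class computed alike: 1.8 kcal/mol around the barrier at B3LYP-D3(BJ)/def2-SVP with the class's median added, as in eight of ten or more of these steps. On this step itself 42.9 kcal/mol with the median added gives 47.5 kcal/mol, 2.0 kcal/mol from the 49.5 kcal/mol at ωB97M-V/def2-TZVP: outside that allowance; with nothing added the two barriers lie 6.6 kcal/mol apart; this step is itself among the 151 steps counted.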